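`CC(=O)[CH:5]=[N+:7]=[N-:8].COC(=O)[C:6]#[N:9]`

The ring in which the bonds change has five atoms, C5, N7, N8, N9 and C6, and it is closed in this reaction: `CC(=O)[CH:5]=[N+:7]=[N-:8].COC(=O)[C:6]#[N:9]>>COC(=O)[C:6]1=[N:9][N:8]=[N:7][C@H:5]1C(C)=O`. As drawn, from left to right, this step is a 1,3-dipolar cycloaddition of a diazo compound to a nitrile. Partner A is `CC(=O)[CH:5]=[N+:7]=[N-:8]`, which bears C5, N7 and N8, and partner B is `COC(=O)[C:6]#[N:9]`, which bears C6 and N9.

The drawing tells us this much: C5 carries a hydrogen and an acetyl group, and C6 carries the methyl ester group. Two bonds have to form, C5-C6 and N8-N9. C5-N7 drops to a single bond, and C6-N9 drops from a triple to a double bond. Everything else has to be asked, one question at a time.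

How close are the atoms of each new bond at the transition state? The optimised structure has lengths of 1.93 Å for C5-C6 and 2.25 Å for N8-N9 at the transition state. For scale, the finished ring has a C5-C6 distance of 1.49 Å at the product end of the path and an N8-N9 distance of 1.46 Å.

Distances leave the degree of bonding open, and that needs a second measure. The bond orders are of Wiberg's kind, in the IAO basis and the charges are IAO charges, at B3LYP-D3(BJ)/def2-SVP. How far has each new bond come on that measure? The computed structure shows C5-C6 with a bond order of 0.46 at the transition state and N8-N9 with a bond order of 0.31. C5-C6 stands at 46% of its change in bond order, and N8-N9 stands at 30% of its change in bond order. Which of the two is further on? At the transition state, C5-C6 is further along than N8-N9. Where does that place this point between the two ends of the path? This is an early transition state, and the path runs in one stage.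

Which partner gives electrons, and which receives them? In the calculation, partner A has given up 0.19 e of charge at the transition state, and partner B has taken up 0.19 e of charge at the transition state. A sceptic also asks about the orbitals, and there the gap from the HOMO of partner A to the LUMO of partner B at B3LYP-D3(BJ)/def2-SVP, 4.8 eV, is smaller than the gap from the HOMO of partner B to the LUMO of partner A at B3LYP-D3(BJ)/def2-SVP, 6.7 eV.

Only now can the height be asked about. An energy needs its convention stated: unless something else is named, an energy here is an electronic energy at M06-2X/def2-TZVP on geometries from B3LYP-D3(BJ)/def2-SVP in the gas phase, and a barrier is counted from the separated molecules. How high is the barrier, then? In the calculation, with the saddle point and the minima on both sides kept as optimised at B3LYP-D3(BJ)/def2-SVP, the barrier in electronic energy above the separated molecules in the gas phase comes to 15.5 kcal/mol at B3LYP-D3(BJ)/def2-SVP, 19.0 kcal/mol at B3LYP-D3(BJ)/def2-TZVP, 17.4 kcal/mol at M06-2X/6-31G(d), 21.1 kcal/mol at ωB97X-D/def2-TZVP and 21.3 kcal/mol at M06-2X/def2-TZVP. What does it cost to bend each partner into shape, and what does their contact give back? As computed, the 26.4 kcal/mol of electronic energy to distort partner A, the 11.8 kcal/mol of electronic energy to distort partner B and the electronic interaction energy of -22.7 kcal/mol between them add up to the barrier of 15.5 kcal/mol in electronic energy above the separated molecules at B3LYP-D3(BJ)/def2-SVP in the gas phase.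

Where does the step end? It ends with a -6.7 kcal/mol reaction energy in electronic energy between the separate, relaxed molecules of the two sides at M06-2X/def2-TZVP//B3LYP-D3(BJ)/def2-SVP in the gas phase.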